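Start with what is drawn. One partner is `NO[C:6](N)=[O:4]`, whose carbonyl carbon C6 carries an amino group on one side and an oxygen bearing a further amino group on the other; O4 is the carbonyl oxygen. The other partner is ethanol, `C[CH2:8][OH:2]`. Its carbinol carbon C8 carries a methyl group, the hydrogen H8 and the hydroxyl oxygen O2, and O2 carries H2. The products are acetaldehyde, `CC=O`, and the tetrahedral compound `NOC(N)O`.

Two hydrogens change owners. C8-H8 breaks and H8-O4 forms, which puts the carbon-bound hydrogen of the alcohol on the carbonyl oxygen. O2-H2 breaks and H2-C6 forms, which puts the hydroxyl hydrogen on the carbonyl carbon. C8-O2 rises to a double bond, and C6-O4 drops to a single bond. The reacting atoms C8, H8, O4, C6, H2 and O2 close a ring of six atoms at the transition state.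

What would one expect from these drawings alone? The forecaster reasoned that the lone pairs of the neighbouring groups stabilise the carbonyl group, so that it should accept a hydrogen on carbon only reluctantly. It reasoned that making C6 tetrahedral should be costly, and it expected a high barrier for that reason. The forecaster thought that so costly a step should have a late transition state. The forecaster argued that H2 could move to C6 only once that carbon had become pyramidal, which it expected to need H8 largely gone from C8. It therefore expected C8-H8 to change before O2-H2, and it expected the passage to run in two stages.

Now to the computed path, with two conventions set down beforehand. For the energies, barriers are counted from the complex of the two partners; unless something else is named they are given in electronic energy, in the gas phase, at B3LYP-D3(BJ)/def2-SVP. For the bonds, bond orders are Wiberg bond orders in the IAO basis.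

The place to look is the top of the climb, where both hydrogens sit between their old and new partners: at 43% of the stretch of the path in which the bonds change the electronic energy at B3LYP-D3(BJ)/def2-SVP in the gas phase is 79.3 kcal/mol above the complex of the two partners, with H2-C6 at 1.38 Å (bond order 0.37), H8-O4 at 1.14 Å (0.55), O2-H2 at 1.17 Å (0.51), C8-H8 at 1.44 Å (0.33). On where that top lies, the blind forecast that the transition state would be late does not hold: judged by how far the bond changes have come, the transition state is central. The ring can also be read bond by bond at this point: C8-H8 is further along than O2-H2 at the transition state. As to the sequence along the whole path, the blind forecast that C8-H8 would change before O2-H2 along the path has the numbers leaning in its favour: they put C8-H8 ahead, though not by enough on every measure for a firm call.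

Next, look at the product end of the stretch, where the two hydrogens have arrived at O4 and C6 and acetaldehyde is parting from its neighbour: at 98% of the stretch of the path in which the bonds change the electronic energy at B3LYP-D3(BJ)/def2-SVP in the gas phase is 48.8 kcal/mol above the complex of the two partners, with H2-C6 at 1.10 Å (bond order 0.84), H8-O4 at 0.97 Å (0.83), O2-H2 at 1.64 Å (0.07), C8-H8 at 1.89 Å (0.04). The blind forecast that the path would run in two stages does not hold: the path has a single stage.

How high is the climb, then? The path's own level has a barrier in electronic energy above the complex of the two partners at B3LYP-D3(BJ)/def2-SVP in the gas phase that comes to 79.3 kcal/mol. A single-point energy on the same geometries yields a barrier in electronic energy above the complex of the two partners at ωB97M-V/def2-TZVP//B3LYP-D3(BJ)/def2-SVP in the gas phase that comes to 87.6 kcal/mol. For the height, the blind forecast of 46.0 kcal/mol for the barrier in electronic energy above the complex of the two partners at B3LYP-D3(BJ)/def2-SVP in the gas phase was 33.3 kcal/mol too low.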